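The question is how high the barrier of the step `COC(=O)[C:7](C#N)=[N+:1]=[N-:8].CC(=O)[C:9](C)=[CH2:3]>>COC(=O)[C@@:7]1(C#N)[N:1]=[N:8][CH2:3][C@:9]1(C)C(C)=O` stands, how long its two new contacts are at the transition state, and where along the path that transition state sits. The forecaster thought that a diazo carbon bearing an ester and a cyano group would be strongly electron-poor, and it expected a low-lying accepting orbital with its biggest lobe on the terminal nitrogen N8. The step drawn here, read from left to right, is a 1,3-dipolar cycloaddition of a diazo compound to an alkene. Of the two molecules, partner A is `COC(=O)[C:7](C#N)=[N+:1]=[N-:8]`, which bears N1, C7 and N8, and partner B is `[CH2:3]=[C:9](C)C(C)=O`, which bears C3 and C9. C7 carries the ester group and the cyano group, C9 carries the methyl group and the acetyl group, and C3 is the methylene end of the alkene. C7-C9 and N8-C3 form, and a ring of five atoms closes in the drawn product. C7-N1 and C9-C3 drop to single bonds.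

The forecaster reasoned that partner B would also be electron-poor, but that its donating orbital should still have the larger lobe on C3. It reasoned that partner B would donate into partner A, which should pair N8 with C3 and C7 with C9. The forecaster expected N8-C3 to be the more advanced of the two new bonds at the saddle point. The forecaster reasoned that C7-C9 should stay clearly longer, since it would join two carbons that would both become quaternary. It pictured a clearly asynchronous geometry. On the height of the barrier, the forecaster judged that two electron-poor partners would give a mediocre orbital match. It expected the carbon-carbon contact to add further cost. It reasoned that a bimolecular association would pay a large entropic penalty in free energy. The forecaster concluded that these costs would add up to its figure for the barrier. The forecaster reasoned that one advanced bond, one lagging bond and a moderately exergonic ring closure would give a central transition state.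

Now the optimised structure, beginning with the contact between the two carbons: it has C7-C9 at 2.41 Å at the transition state. The forecast of 2.45 Å for C7-C9 came out 0.04 Å too long, which counts as a hit. On the nitrogen side of the ring, the same structure has N8-C3 at 1.93 Å. The forecast of 2.15 Å for N8-C3 came out 0.22 Å too long. For scale, the calculation has C7-C9 at 1.58 Å at the product end of the path and N8-C3 at 1.46 Å.

Beside the lengths stand bond orders and charges, and by bond order is meant the Wiberg bond order in the IAO basis, by charge the IAO charge, at B3LYP-D3(BJ)/def2-SVP. The bond order of N8-C3 at the transition state, 0.50, is larger than that of C7-C9, 0.27. Among the bonds already present, the structure has a C7-N1 bond order of 1.15 at the transition state, a C9-C3 bond order of 1.39 and an N1-N8 bond order of 2.23. Measured against the ends of the path, C7-C9 has made 29% of its change in bond order, and N8-C3 has made 50% of its change in bond order. The two forming bonds have made 40% of their change in bond order on average. The blind forecast that the transition state would be central does not hold: this is an early transition state.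

Between the two molecules, partner A has taken up 0.06 e of charge at the transition state, and partner B has given up 0.06 e of charge at the transition state.

The energies come next, and unless something else is named, barriers are counted from the separated molecules and given in free energy (harmonic, 1 M), in the gas phase, at ωB97X-D/def2-TZVP//B3LYP-D3(BJ)/def2-SVP. The orbitals of the separate molecules are the natural place to begin. Partner A has the HOMO of partner A at -7.4 eV at B3LYP-D3(BJ)/def2-SVP and the LUMO of partner A at -2.9 eV at B3LYP-D3(BJ)/def2-SVP. Partner B has the HOMO of partner B at -6.8 eV at B3LYP-D3(BJ)/def2-SVP and the LUMO of partner B at -1.5 eV at B3LYP-D3(BJ)/def2-SVP. Pairing these across the two molecules, the gap from the HOMO of partner B to the LUMO of partner A at B3LYP-D3(BJ)/def2-SVP, 3.9 eV, is smaller than the gap from the HOMO of partner A to the LUMO of partner B at B3LYP-D3(BJ)/def2-SVP, 5.9 eV.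

The cost of distortion is the next item. The electronic distortion energy of partner B at B3LYP-D3(BJ)/def2-SVP in the gas phase, 12.3 kcal/mol, is smaller than that of partner A, 27.3 kcal/mol. Set against this cost is an electronic interaction energy of -24.9 kcal/mol between the two distorted partners at the transition state at B3LYP-D3(BJ)/def2-SVP in the gas phase.

What remains is the energy of the step as a whole. The path has a single stage. Between its two ends the calculation places a -2.6 kcal/mol reaction energy in free energy (harmonic, 1 M) between the separate, relaxed molecules of the two sides at ωB97X-D/def2-TZVP//B3LYP-D3(BJ)/def2-SVP in the gas phase. The climb to the transition state comes out as a 14.6 kcal/mol barrier in electronic energy above the separated molecules at B3LYP-D3(BJ)/def2-SVP in the gas phase. The figure that the question asks for is a 37.1 kcal/mol barrier in free energy (harmonic, 1 M) above the separated molecules at ωB97X-D/def2-TZVP//B3LYP-D3(BJ)/def2-SVP in the gas phase. The blind forecast of 25.0 kcal/mol for the barrier in free energy (harmonic, 1 M) above the separated molecules at ωB97X-D/def2-TZVP//B3LYP-D3(BJ)/def2-SVP in the gas phase came out 12.1 kcal/mol too low.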